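Student: How does this ring close, and how high is the climb to get there?

Start with what the drawing shows. The whole step is `Clc1ccccc1[C:7]#[N+:1][O-:6].CS[CH:5]=[CH2:2]>>CS[C@H:5]1[O:6][N:1]=[C:7](c2ccccc2Cl)[CH2:2]1`. To name the two molecules, partner A is `[O-:6][N+:1]#[C:7]c1ccccc1Cl`, which bears N1, O6 and C7, and partner B is `[CH2:2]=[CH:5]SC`, which bears C2 and C5. In partner A the carbon C7 carries a phenyl ring with a chlorine next to the point of attachment, and C7 is joined through N1 to O6, which is drawn with a negative formal charge while N1 is drawn positive. In partner B the carbon C5 bears a methylthio group and C2 is a bare methylene end. Two new bonds appear: C7-C2 forms and O6-C5 forms. The product is a ring of five atoms in which the sulfur-bearing carbon sits next to oxygen.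

What would one expect from the structures alone? The forecaster reasoned that the lone pair on sulfur would push electron density toward C2, so that the alkene should act as the nucleophile toward C7. It reasoned that the aryl group should help this carbon-carbon contact. The forecaster argued that sulfur could steady positive charge growing on C5, so that the closure from oxygen could trail at little cost. From this it expected the carbon-carbon contact to be the tighter and more developed of the two at the saddle point. The forecaster thought that the two bonds would still be made in one pass, and it expected a barrier typical of such additions.

Now the geometry. At the saddle point the reacting atoms form a ring of five atoms, and the optimised structure has 2.17 Å for C7-C2 and 2.48 Å for O6-C5 at the transition state. The forecast of 2.20 Å for C7-C2 came out 0.03 Å too long, which counts as a hit. For the contact from oxygen, the forecast of 2.50 Å for O6-C5 came out 0.02 Å too long, which counts as a hit.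

How far has each bond come? A word on the measures: the bond orders are of Wiberg's kind, in the IAO basis and the charges are IAO charges, at B3LYP-D3(BJ)/def2-SVP. By these measures C7-C2 has made 33% of its change in bond order at the transition state, and O6-C5 has made 18% of its change in bond order. Followed from one end to the other, the path has a single stage, and along the path O6-C5 lags behind C7-C2. The blind forecast that C7-C2 would be further along than O6-C5 at the transition state has the numbers leaning in its favour: they put C7-C2 ahead, though not by enough on every measure for a firm call.

Which partner gives electrons? In the calculation partner B has given up 0.08 e of charge at the transition state.

Only now the energy, and its convention: barriers are counted from the separated molecules; unless something else is named they are given in electronic energy, in the gas phase, at ωB97M-V/def2-TZVP//B3LYP-D3(BJ)/def2-SVP. The climb comes out as a 12.0 kcal/mol barrier in electronic energy above the separated molecules at ωB97M-V/def2-TZVP//B3LYP-D3(BJ)/def2-SVP in the gas phase. As to that height, the blind forecast of 10.5 kcal/mol for the barrier in electronic energy above the separated molecules at ωB97M-V/def2-TZVP//B3LYP-D3(BJ)/def2-SVP in the gas phase came out 1.5 kcal/mol too low, which counts as a hit. The step ends with a reaction energy in electronic energy between the separate, relaxed molecules of the two sides at ωB97M-V/def2-TZVP//B3LYP-D3(BJ)/def2-SVP in the gas phase that comes to -50.0 kcal/mol.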